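`CC[N+:6](=[CH2:8])[O-:7].C/[CH:4]=[CH:1]/CO>>CC[N:6]1[CH2:8][C@@H:1](CO)[C@H:4](C)[O:7]1`

`CC[N+:6](=[CH2:8])[O-:7].CO/[CH:1]=[CH:4]/C>>CC[N:6]1[CH2:8][C@@H:1](OC)[C@H:4](C)[O:7]1`

The pair shown is made of two reactions of a single class: each time, from left to right as drawn, a 1,3-dipolar cycloaddition of a nitrone to an alkene.

The single change between the two structures is the group on C1: a hydroxymethyl group in the hydroxymethyl member, a methoxy group in the methoxy member. The left-hand side of each reaction holds two molecules. One is the nitrone, identical in both members, with its methylene end C8 doubly bonded to N6, a positive formal charge on N6 and a negative formal charge on O7. The other is an open-chain alkene with the double bond C1-C4, a methyl group on C4 and the varied group on C1. The right-hand side holds one neutral molecule, a saturated five-membered ring of N6, C8, C1, C4 and O7. In both members, the right-hand side has two bonds that the left-hand side lacks: C8-C1 and O7-C4. C8-N6 drops to a single bond, C1-C4 drops to a single bond, and the formal charges on N6 and O7 are gone. The varied group stands directly on C1 on both sides, an atom whose bonds change. In the hydroxymethyl member, the group's carbon is bonded to C1, and that carbon separates the oxygen from C1. In the methoxy member, the group's oxygen is itself bonded to C1.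

A difference of 1.0 kcal/mol or less is too close to call; above that, the lower reaction energy is the more negative or less positive one; one definition serves both members: right-hand side less left-hand side, taken between the separate, relaxed molecules of the two sides; what is compared throughout is the reaction energy at B3LYP-D3(BJ)/def2-SVP in the gas phase; the same structures, optimised at B3LYP-D3(BJ)/def2-SVP, are used for both kinds of energy, and the harmonic frequencies come from that level; free energy is meant at 298.15 K, with each molecule as an ideal gas at 1 atm; two molecules end as one in both reactions: translation and rotation are given up for vibration, a loss of entropy that the free energy counts and the electronic energy does not. The hydroxymethyl member's reaction energy in electronic energy amounts to -36.2 kcal/mol, the methoxy member's to -28.9 kcal/mol; the hydroxymethyl member's reaction energy is the lower of the two, by 7.3 kcal/mol. Taken in free energy, the reaction energy is -17.7 kcal/mol in the hydroxymethyl member's case and -11.9 kcal/mol in the methoxy member's, so that the hydroxymethyl member lies 5.8 kcal/mol lower. The methoxy member's reaction energy less the hydroxymethyl member's equals the energy of an exchange on paper, in which the methoxy member's reaction runs forwards and the hydroxymethyl member's backwards. Between electronic energy and free energy the shifts in reaction energy are +18.5 kcal/mol for the hydroxymethyl member, +17.0 kcal/mol for the methoxy member; the difference between the two changes by 1.5 kcal/mol, from +7.3 kcal/mol to +5.8 kcal/mol. The count for this class covers 542 pairs built from 654 reactions: this change of the kind of energy shifts a reaction energy by 17.4 kcal/mol and the difference within a pair by 0.5 kcal/mol, median sizes; in eight pairs out of ten the difference changes by at most 1.0 kcal/mol; 389 pairs can be ranked in electronic energy, and in free energy the ranking is unchanged in 361, reversed in none and lost, as too close, in 28; the pairs counted for the class include this pair. For one more pair from the class, take the difference in free energy to be its value in electronic energy: within 1.0 kcal/mol of that value eight times out of ten; in 361 of the 389 ranked pairs the lower member stays the same; a difference changes by 0.5 kcal/mol in the median, a reaction energy on its own shifts by 17.4 kcal/mol: at least twice as much; agreement between the two settings is counted; the accuracy of the harmonic treatment is a separate matter. In this pair the difference changes by 1.5 kcal/mol, outside the rule's 1.0 kcal/mol; the ranking is the same both times: the hydroxymethyl member lies lower in electronic energy and in free energy.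

How often such an estimate holds was counted on some computed cases of the class; for further cases it may hold less often.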